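`C[Si](C)(C)C[C@@H:5]1[CH:6]=[CH:2][CH2:7][S@:8](=O)[O:4]1>>C[Si](C)(C)C/[CH:5]=[CH:6]/[CH:2]=[CH2:7].O=[S:8]=[O:4]`

`O=[N+]([O-])c1cccc([C@H:5]2[CH:6]=[CH:2][CH2:7][S@@:8](=O)[O:4]2)c1>>O=[N+]([O-])c1cccc(/[CH:5]=[CH:6]/[CH:2]=[CH2:7])c1.O=[S:8]=[O:4]`

As drawn, from left to right, either reaction is a retro-hetero-Diels-Alder loss of sulfur dioxide from a sultine to a diene.

The (trimethylsilyl)methyl member and the 3-nitrophenyl member share one core: a six-membered ring of C5, C6, C2, C7, S8 and O4, with a double bond between C6 and C2 and a second oxygen doubly bonded to S8 outside the ring. C6, C2 and C7 carry hydrogen alone in both members, and C5 and S8 are stereocentres as drawn. Two bonds break in each reaction, C7-S8 and C5-O4, and the drawing shows no new bond between atoms that were unlinked. C7-C2 rises to a double bond. C6-C5 rises to a double bond. C2-C6 drops to a single bond. O4-S8 rises to a double bond. The products of each reaction are sulfur dioxide, in which S8 keeps both of its oxygens, and a diene with C7 as its terminal methylene and a trans double bond at the substituted end. The one group that differs stands on C5, an atom that loses its bond to O4. In the (trimethylsilyl)methyl member, a methylene carbon joins C5 to the silicon of a trimethylsilyl group. In the 3-nitrophenyl member, C5 is bonded directly to a carbon of a benzene ring, and a nitro group stands meta to that carbon. The group stays on C5 in the diene.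

Every barrier below is an electronic energy at B3LYP-D3(BJ)/def2-SVP; one set of geometries, from the gas phase, serves both media; two barriers that lie 1.0 kcal/mol or less apart count as too close to call; the two barriers have the same kind of zero: the reactant at its lowest located minimum.

The (trimethylsilyl)methyl member comes to a barrier of 15.5 kcal/mol in the gas phase, the 3-nitrophenyl member to one of 17.2 kcal/mol, a gap of 1.7 kcal/mol with the (trimethylsilyl)methyl member as the lower.

In a conductor-like polarizable continuum model of toluene, the (trimethylsilyl)methyl member has a barrier of 15.1 kcal/mol and the 3-nitrophenyl member one of 16.8 kcal/mol, a gap of 1.7 kcal/mol with the (trimethylsilyl)methyl member as the lower.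

The barriers move by -0.4 kcal/mol for the (trimethylsilyl)methyl member and by -0.4 kcal/mol for the 3-nitrophenyl member between the gas phase and the conductor-like model of toluene; the gap, the 3-nitrophenyl member's barrier less the (trimethylsilyl)methyl member's, stays at +1.7 kcal/mol: unchanged to the tenth.

With 240 pairs of 221 reactions of this class counted, by size, the median move is 0.3 kcal/mol for a barrier and 0.2 kcal/mol for a gap, and eight gaps of ten move by 0.4 kcal/mol or less; among the 117 pairs with a called gap in the gas phase the order is the same in the conductor-like model of toluene for 112, the other way round for none and too close to call for 5; this pair is one of those counted.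

Should a further pair of this class come up, the estimate of the gap in the conductor-like model of toluene is the gap in the gas phase, to within 0.4 kcal/mol in eight cases of ten; a single barrier moves further, though by less than twice as much: 0.3 kcal/mol in the median against 0.2 kcal/mol; these numbers are on the change of medium alone, not on how true the continuum model is.

Here the gap moves by 0.0 kcal/mol, which is within the allowance of 0.4 kcal/mol; and the order stands: the lower barrier is the (trimethylsilyl)methyl member's in the gas phase and in the conductor-like model of toluene.

How often such an estimate holds was counted on some computed cases of the class; for further cases it may hold less often.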